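How far does the barrier of this step shift between two kinds of calculation, and what do I allow for on a next step like it?

Start with the groups at the reacting atoms in `[H]/[N:2]=[N:4]/[C:9](C)(C)[C:7](=O)OC>>CO[C:7](=O)[NH:2][N:4]=[C:9](C)C`. N2 carries a hydrogen and is double-bonded to N4. N4 is joined to C9, a carbon with two methyl groups, and C9 also holds C7, the carbonyl carbon of a methyl ester. A carbon-nitrogen bond forms, a carbon-carbon bond breaks, a carbon-nitrogen single bond becomes a double bond and a nitrogen-nitrogen double bond becomes a single bond: this pattern the step shares with the other members of its class, steps that start from one molecule, all from a public data set, all recomputed alike. In the steps of one class the same bonds change and the same ones share an atom; the members have at most 10 non-hydrogen atoms.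

Now take the step bond by bond. The C7-C9 bond breaks and the N2-C7 bond forms, which moves the whole ester group from C9 across N4 to N2. Around N4, the N2-N4 bond drops to a single bond and the C9-N4 bond rises to a double bond. At the saddle point, N2, N4, C9 and C7 form a ring of four atoms. The product `CO[C:7](=O)[NH:2][N:4]=[C:9](C)C` is new in two places: C7 now sits on nitrogen, as the carbonyl carbon of a carbamate, and C9 is a doubly bonded carbon bearing just its two methyl groups.

The geometries come from B3LYP-D3(BJ)/def2-SVP; the barriers, electronic energies in the gas phase, count from the minimum at the reactant end of the path. This step's barrier reads 63.6 kcal/mol at M06-2X/def2-TZVP and 63.0 kcal/mol at ωB97M-V/def2-TZVP, a move by -0.6 kcal/mol. Its class, 32 steps computed alike, has a median of -0.2 kcal/mol for that change, with eight of ten from -0.6 kcal/mol to +0.4 kcal/mol: this step lies at the lower edge of that span. A small median move, -0.2 kcal/mol: the allowance is what to mind; for a next step of this class computed alike, add the class's median to its barrier at M06-2X/def2-TZVP and allow 0.6 kcal/mol either way for the barrier at ωB97M-V/def2-TZVP: in the class itself that held for eight of ten or more of the steps. Left as it stands, this step's 63.6 kcal/mol at M06-2X/def2-TZVP lies 0.6 kcal/mol from its barrier at ωB97M-V/def2-TZVP; the sum with the median, 63.4 kcal/mol, is 0.4 kcal/mol off, within the allowance. This step is itself among the 32 steps counted.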